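The groups around the reacting atoms come straight off the drawing: `C[C:5]1=[C:3](c2ccncc2)[C@@H:4]2CC[C@H:2]1[C:9]2=[O:6]>>C[C:5]1=[CH:2]CC[CH:4]=[C:3]1c1ccncc1.[C-:9]#[O+:6]`. As drawn, from left to right, this step is a cheletropic loss of carbon monoxide from a cyclic ketone to a diene.

The reactant is a bridged bicyclic ketone. Its carbonyl carbon C9, double-bonded to O6, forms a one-atom bridge, and its two carbon neighbours are C2 and C4. Each of these two ring-junction carbons carries one hydrogen. C4 is also bonded to C3, which bears a pyridine ring, attached through the carbon opposite the ring nitrogen. C2 is also bonded to C5, which bears a methyl group. C3 and C5 share the one carbon-carbon double bond of the reactant, and a chain of two methylene groups links C2 to C4. Six carbons make up a ring: C2, C5, C3, C4 and those two methylene carbons.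

C4-C9 breaks and C2-C9 breaks, and these are the two bonds that hold C9 in the bicycle. C9 leaves with O6 as carbon monoxide, drawn with a triple bond between C9 and O6, a formal negative charge on carbon and a formal positive charge on oxygen. C4-C3 rises to a double bond. C5-C2 rises to a double bond. C3-C5 drops to a single bond. The six-carbon ring is what remains, now as the diene, with C3-C5 as the single bond between its two double bonds.

Every structure stays as optimised in the gas phase; a solvent model changes the energy alone; as its zero a barrier has the reactant at its lowest located minimum; every barrier here is an electronic energy at B3LYP-D3(BJ)/def2-SVP. This step has a barrier of 37.8 kcal/mol in the gas phase and one of 39.1 kcal/mol in a conductor-like polarizable continuum model of toluene: a change of +1.3 kcal/mol. With 453 steps of this class counted, the median shift of the barrier is +1.1 kcal/mol; eight of ten lie between +0.6 kcal/mol and +1.4 kcal/mol; this step, itself counted, lies within that span. As for a further step of this class, the barrier in the conductor-like model of toluene is estimated as the one in the gas phase plus 1.1 kcal/mol; that estimate has a margin of 0.5 kcal/mol, the span's greatest distance from the median; no error of a continuum model is in that margin, only the spread of the shift. With this step's own numbers the rule reads 37.8 kcal/mol plus 1.1 kcal/mol, or 38.9 kcal/mol, and the calculation in the conductor-like model of toluene has 39.1 kcal/mol, so that 0.2 kcal/mol lies between the two, inside the margin; had nothing been added, 1.3 kcal/mol would lie between the two.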